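Start with what the drawing gives you: `O=[N+]([O-])c1cccc(-c2cn[c:8]([N:9]=[N+:4]=[N-:6])[n:7]c2)c1>>O=[N+]([O-])c1cccc(-c2cn[c:8]3[n:9][n:4][n:6][n:7]3c2)c1`. What sits on the reacting atoms? C8 is a carbon of the pyrimidine ring, and it carries the azide chain N9, N4, N6. N7 is the ring nitrogen right beside C8. Elsewhere on the pyrimidine hangs a benzene ring with a nitro group. What must happen? N7-N6 forms as a new bond between the ring nitrogen and the end of the azide. The product has a five-membered ring fused to the six-membered one. As drawn, from left to right, this step is an azide-tetrazole ring closure.

What would you expect from the structures alone? The forecaster pictured the lone pair on N7 attacking the terminal azide nitrogen. It reasoned that bending the azide and disturbing the pyrimidine would cost energy. It argued that the nitro-bearing aryl group should pull electron density out of the pyrimidine. That would make N7 a weaker nucleophile and should raise the barrier somewhat. The forecaster judged that the closure would still be facile. For the end point, the forecaster reasoned that a new bond and a new ring would outweigh what the pyrimidine and the azide give up. It expected the nitro-bearing aryl group to tilt the balance toward the azide, and it still expected the closure to release energy.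

So how high is the climb? Energies are given in electronic energy at ωB97M-V/def2-TZVP//B3LYP-D3(BJ)/def2-SVP in the gas phase, unless something else is named, and a barrier is counted from the reactant at its lowest located minimum. For this saddle point the calculation finds a 24.4 kcal/mol barrier in electronic energy above the reactant at its lowest located minimum at ωB97M-V/def2-TZVP//B3LYP-D3(BJ)/def2-SVP in the gas phase. The blind forecast of 22.0 kcal/mol for the barrier in electronic energy above the reactant at its lowest located minimum at ωB97M-V/def2-TZVP//B3LYP-D3(BJ)/def2-SVP in the gas phase was 2.4 kcal/mol too low.

Now vary the kind of energy. Bring in the zero-point energy and you have a 23.8 kcal/mol barrier in electronic energy with zero-point energy above the reactant at its lowest located minimum at ωB97M-V/def2-TZVP//B3LYP-D3(BJ)/def2-SVP in the gas phase. Enthalpy brings a 23.2 kcal/mol barrier in enthalpy above the reactant at its lowest located minimum at ωB97M-V/def2-TZVP//B3LYP-D3(BJ)/def2-SVP in the gas phase. What about free energy? The harmonic treatment yields a 24.6 kcal/mol barrier in free energy (harmonic, 1 atm) above the reactant at its lowest located minimum at ωB97M-V/def2-TZVP//B3LYP-D3(BJ)/def2-SVP in the gas phase. Under the treatment of low modes after Grimme, each vibration's entropy lies between that of a harmonic oscillator and that of a free rotor, the softer the vibration the closer to the rotor, while zero-point energy and enthalpy stay harmonic. That treatment comes to a 24.4 kcal/mol barrier in free energy (low modes after Grimme, 1 atm) above the reactant at its lowest located minimum at ωB97M-V/def2-TZVP//B3LYP-D3(BJ)/def2-SVP in the gas phase. Switch the standard state and you have a 24.6 kcal/mol barrier in free energy (harmonic, 1 M) above the reactant at its lowest located minimum at ωB97M-V/def2-TZVP//B3LYP-D3(BJ)/def2-SVP in the gas phase and a 24.4 kcal/mol barrier in free energy (low modes after Grimme, 1 M) above the reactant at its lowest located minimum at ωB97M-V/def2-TZVP//B3LYP-D3(BJ)/def2-SVP in the gas phase.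

Next, keep the structures and vary the level. On the geometries optimised at B3LYP-D3(BJ)/def2-SVP, the saddle point's and those of the minima on both sides, the barrier in electronic energy above the reactant at its lowest located minimum in the gas phase comes to 25.3 kcal/mol at B3LYP-D3(BJ)/def2-SVP, 24.3 kcal/mol at PBE0-D3(BJ)/def2-TZVP, 26.2 kcal/mol at ωB97X-D/def2-TZVP and 24.4 kcal/mol at ωB97M-V/def2-TZVP. How far do these sit from the geometry's own level? Set against B3LYP-D3(BJ)/def2-SVP, PBE0-D3(BJ)/def2-TZVP//B3LYP-D3(BJ)/def2-SVP moves the barrier, counted from the reactant at its lowest located minimum, by 0.9 kcal/mol, which counts as about the same, both in electronic energy in the gas phase. Next, set against B3LYP-D3(BJ)/def2-SVP, ωB97X-D/def2-TZVP//B3LYP-D3(BJ)/def2-SVP moves the barrier, counted from the reactant at its lowest located minimum, by 1.0 kcal/mol, which counts as about the same, both in electronic energy in the gas phase.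

What happens when a continuum surrounds the molecule? Going from the gas phase to a conductor-like polarizable continuum model of toluene at B3LYP-D3(BJ)/def2-SVP, in electronic energy, lowers the barrier, counted from the reactant at its lowest located minimum, by 1.1 kcal/mol. With the second model of that solvent, going from the gas phase to the SMD (solvation model based on density) continuum model of toluene at B3LYP-D3(BJ)/def2-SVP, in electronic energy, lowers the barrier, counted from the reactant at its lowest located minimum, by 1.7 kcal/mol. Take the other solvent, and going from the gas phase to a conductor-like polarizable continuum model of acetonitrile at B3LYP-D3(BJ)/def2-SVP, in electronic energy, lowers the barrier, counted from the reactant at its lowest located minimum, by 2.3 kcal/mol. Its second model completes the set: going from the gas phase to the SMD (solvation model based on density) continuum model of acetonitrile at B3LYP-D3(BJ)/def2-SVP, in electronic energy, lowers the barrier, counted from the reactant at its lowest located minimum, by 3.2 kcal/mol.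

Where does the step lead? The closure has a 1.8 kcal/mol reaction energy in electronic energy between the minima at the two ends of the path at ωB97M-V/def2-TZVP//B3LYP-D3(BJ)/def2-SVP in the gas phase. The step shows a 7.2 kcal/mol reaction energy in electronic energy between the minima at the two ends of the path at B3LYP-D3(BJ)/def2-SVP in the gas phase. The calculation also has a 1.9 kcal/mol reaction energy in electronic energy between the separate, relaxed molecules of the two sides at ωB97M-V/def2-TZVP//B3LYP-D3(BJ)/def2-SVP in the gas phase. The blind forecast of -4.0 kcal/mol for the reaction energy in electronic energy between the separate, relaxed molecules of the two sides at ωB97M-V/def2-TZVP//B3LYP-D3(BJ)/def2-SVP in the gas phase was 5.9 kcal/mol too low.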